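`COc1cccc([C@@H:8]([CH3:2])[O:6][CH:3]=[O:1])c1`

Six atoms make up the ring in which the bonds change, H2, C2, C8, O6, C3 and O1, in the reaction `COc1cccc([C@@H:8]([CH3:2])[O:6][CH:3]=[O:1])c1>>COc1cccc([CH:8]=[CH2:2])c1.[O:6]=[CH:3][OH:1]`. As drawn, from left to right, this step is an ester pyrolysis (syn elimination of an acid from a carboxylic or carbonic ester). Reading the drawing, H2-C2 breaks, H2-O1 forms and C8-O6 breaks, all in the same step. C2-C8 rises to a double bond, O6-C3 rises to a double bond and C3-O1 drops to a single bond, so the acid leaves and the alkene stays on the aryl ring. The methoxy group takes no part in the drawn changes.

How high is the saddle point above this reactant? What happens to that figure as I move from one kind of energy to the next? And where does the count start?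

To put figures on this, the level is ωB97M-V/def2-TZVP//B3LYP-D3(BJ)/def2-SVP in the gas phase and the energies are given in electronic energy, unless something else is named; a barrier is counted from the reactant at its lowest located minimum. The climb to the saddle point comes out as a barrier in electronic energy above the reactant at its lowest located minimum at ωB97M-V/def2-TZVP//B3LYP-D3(BJ)/def2-SVP in the gas phase that comes to 48.9 kcal/mol.

Zero-point energy is the vibrational energy a molecule keeps even at absolute zero. With that term included, the calculation reports a barrier in electronic energy with zero-point energy above the reactant at its lowest located minimum at ωB97M-V/def2-TZVP//B3LYP-D3(BJ)/def2-SVP in the gas phase that comes to 44.3 kcal/mol. Seen as a shift, going from electronic energy to electronic energy with zero-point energy at B3LYP-D3(BJ)/def2-SVP in the gas phase lowers the barrier, counted from the reactant at its lowest located minimum, by 4.6 kcal/mol. Enthalpy is the next kind, and here the step shows a barrier in enthalpy above the reactant at its lowest located minimum at ωB97M-V/def2-TZVP//B3LYP-D3(BJ)/def2-SVP in the gas phase that comes to 44.4 kcal/mol. As a shift, going from electronic energy to enthalpy at B3LYP-D3(BJ)/def2-SVP in the gas phase lowers the barrier, counted from the reactant at its lowest located minimum, by 4.5 kcal/mol. Free energy comes next, with the step at a barrier in free energy (harmonic, 1 atm) above the reactant at its lowest located minimum at ωB97M-V/def2-TZVP//B3LYP-D3(BJ)/def2-SVP in the gas phase that comes to 43.6 kcal/mol. Going from electronic energy to free energy (harmonic, 1 atm) at B3LYP-D3(BJ)/def2-SVP in the gas phase lowers the barrier, counted from the reactant at its lowest located minimum, by 5.3 kcal/mol. A separate treatment of the low modes gives a barrier in free energy (low modes after Grimme, 1 atm) above the reactant at its lowest located minimum at ωB97M-V/def2-TZVP//B3LYP-D3(BJ)/def2-SVP in the gas phase that comes to 44.0 kcal/mol. Going from electronic energy to free energy (low modes after Grimme, 1 atm) at B3LYP-D3(BJ)/def2-SVP in the gas phase lowers the barrier, counted from the reactant at its lowest located minimum, by 4.9 kcal/mol. Changing the standard state brings a barrier in free energy (harmonic, 1 M) above the reactant at its lowest located minimum at ωB97M-V/def2-TZVP//B3LYP-D3(BJ)/def2-SVP in the gas phase that comes to 43.6 kcal/mol. Beside it stands a barrier in free energy (low modes after Grimme, 1 M) above the reactant at its lowest located minimum at ωB97M-V/def2-TZVP//B3LYP-D3(BJ)/def2-SVP in the gas phase that comes to 44.0 kcal/mol.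

The path also begins in a minimum of its own, and a count can start there. From that end of the path, the saddle point stands at a barrier in electronic energy above the minimum at the reactant end of the path at ωB97M-V/def2-TZVP//B3LYP-D3(BJ)/def2-SVP in the gas phase that comes to 46.2 kcal/mol.

Where does the step lead? The step has a reaction energy of 7.6 kcal/mol in electronic energy between the minima at the two ends of the path at B3LYP-D3(BJ)/def2-SVP in the gas phase. The same step shows a reaction energy of 8.6 kcal/mol in electronic energy between the minima at the two ends of the path at ωB97M-V/def2-TZVP//B3LYP-D3(BJ)/def2-SVP in the gas phase.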